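Bonds to sort out in `CCC(=O)[N-:5][N+:4](C)=[CH2:8].C[CH:6]=[CH2:2]>>CCC(=O)[N:5]1[N:4](C)[CH2:8][C@H:6](C)[CH2:2]1`: C8-C6 and N5-C2 form, while C8-N4 and C6-C2 each drop to a single bond.

The step drawn here, read from left to right, is a 1,3-dipolar cycloaddition of an azomethine imine to an alkene.

The azomethine imine `CCC(=O)[N-:5][N+:4](C)=[CH2:8]` is a chain of three atoms: C8, N4 and N5. C8 is a methylene end, double-bonded to N4. N4 carries a methyl group and the formal positive charge. N5 carries the formal negative charge and a propanoyl group, whose carbonyl carbon is bonded straight to N5. The alkene `C[CH:6]=[CH2:2]` is propene: C2 is its methylene end, and C6 bears the methyl group and one hydrogen.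

The product `CCC(=O)[N:5]1[CH2:2][C@@H:6](C)[CH2:8][N:4]1C` is a five-membered ring with the two nitrogens adjacent and no formal charge anywhere. C6 is now a stereocentre, its neighbours being the methyl group, one hydrogen, C8 and C2. C6 is bonded to neither nitrogen, and its ring position lies between the two methylene carbons.

Nothing was optimised in a solvent model: the gas-phase geometries are kept, and the energy in such a model is computed on them as they are; every barrier is taken from the separated molecules; the barriers told here are electronic energies, all at B3LYP-D3(BJ)/def2-SVP.

This step's barrier stands at 10.2 kcal/mol in a conductor-like polarizable continuum model of acetonitrile and at 9.7 kcal/mol in the SMD (solvation model based on density) continuum model of acetonitrile, and the shift is -0.5 kcal/mol.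

Across the 247 steps counted in this class, the barrier shifts by a median of -0.7 kcal/mol, in eight of ten steps by -1.2 kcal/mol to -0.4 kcal/mol; this step, itself counted, lies within that span.

Should a further step of the class come up, take 0.7 kcal/mol off the value in the conductor-like model of acetonitrile, and the result estimates that step's barrier in the SMD model of acetonitrile, the margin being 0.5 kcal/mol (so far does the span reach from its median); that margin is on the change of model alone; more than half of the median shift is margin here (0.5 kcal/mol of 0.7 kcal/mol): the direction carries to a further step, the size much less so.

With this step's own numbers the rule reads 10.2 kcal/mol less 0.7 kcal/mol, or 9.5 kcal/mol; in the SMD model of acetonitrile the calculation finds 9.7 kcal/mol; the two lie 0.2 kcal/mol apart, inside the margin; with nothing taken off the gap would be 0.5 kcal/mol.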